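Student: When somebody quotes the barrier of this cycloaddition, which number is meant?

Start with the structures as drawn. The diene `[CH2:6]=[CH:4]/[CH:7]=[CH:8]/F` carries a fluorine on its terminal carbon C8, and its other end, C6, is a plain methylene. The alkene `[CH2:2]=[C:1](Cl)C(=O)OC` bears a chlorine and a methyl ester group on C1, and C2 is an unsubstituted methylene end. C6-C1 forms and C8-C2 forms, giving `COC(=O)[C@@]1(Cl)CC=C[C@@H](F)C1`. The reacting atoms make a ring of six at the endo transition state.

The forecaster reasoned that the cost would lie only in distorting both partners and in giving up part of the pi bonding. It thought that the ester and the chlorine would activate the alkene, and that the fluorine should help the diene only weakly. The forecaster judged the pairing of the ends to be less than ideal in orbital terms, so it expected a climb somewhat above that of an unsubstituted diene with a plain acrylate. For the reaction energy, the forecaster argued that turning two pi bonds into two sigma bonds should release much energy, and that the substituted ring carbons would trim the gain.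

Now a convention is needed: unless something else is named, an energy here is an electronic energy at ωB97M-V/def2-TZVP on geometries from B3LYP-D3(BJ)/def2-SVP in the gas phase, and a barrier is counted from the separated molecules. For this saddle point the calculation gives a barrier in electronic energy above the separated molecules at ωB97M-V/def2-TZVP//B3LYP-D3(BJ)/def2-SVP in the gas phase that comes to 17.4 kcal/mol. On that climb, the blind forecast of 22.0 kcal/mol for the barrier in electronic energy above the separated molecules at ωB97M-V/def2-TZVP//B3LYP-D3(BJ)/def2-SVP in the gas phase was 4.6 kcal/mol too high. Across the whole step it finds a reaction energy in electronic energy between the separate, relaxed molecules of the two sides at ωB97M-V/def2-TZVP//B3LYP-D3(BJ)/def2-SVP in the gas phase that comes to -49.3 kcal/mol. The blind forecast of -36.0 kcal/mol for the reaction energy in electronic energy between the separate, relaxed molecules of the two sides at ωB97M-V/def2-TZVP//B3LYP-D3(BJ)/def2-SVP in the gas phase was 13.3 kcal/mol too high.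

The same saddle point can be counted from another starting point. The two partners form a complex, and from there one obtains a barrier in electronic energy above the complex of the two partners at ωB97M-V/def2-TZVP//B3LYP-D3(BJ)/def2-SVP in the gas phase that comes to 20.4 kcal/mol. With the geometry's own method, counted from the complex of the two partners the barrier in electronic energy at B3LYP-D3(BJ)/def2-SVP in the gas phase is 5.3 kcal/mol higher than counted from the separated molecules. The depth of the complex is no sharp number here: in a double-zeta basis close partners borrow each other's basis functions, and that lowers both the complex and the transition state by a few kcal/mol against the separated molecules.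

Next comes the level of theory, with the zero back at the separated molecules: on the geometries optimised at B3LYP-D3(BJ)/def2-SVP, the saddle point's and those of the minima on both sides, the barrier in electronic energy above the separated molecules in the gas phase comes to 10.2 kcal/mol at B3LYP-D3(BJ)/def2-SVP, 12.9 kcal/mol at M06-2X/6-31G(d), 8.4 kcal/mol at PBE0-D3(BJ)/def2-SVP and 17.4 kcal/mol at ωB97M-V/def2-TZVP. As for the individual shifts, going from B3LYP-D3(BJ)/def2-SVP to M06-2X/6-31G(d)//B3LYP-D3(BJ)/def2-SVP, in electronic energy in the gas phase, raises the barrier, counted from the separated molecules, by 2.8 kcal/mol. Likewise, going from B3LYP-D3(BJ)/def2-SVP to PBE0-D3(BJ)/def2-SVP//B3LYP-D3(BJ)/def2-SVP, in electronic energy in the gas phase, lowers the barrier, counted from the separated molecules, by 1.7 kcal/mol.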